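Which bonds have to be made and broken in `C[C:2]#[N+:7][CH-:4]/[C:8](C)=[N:1]/c1cccc(Cl)c1>>C[c:2]1[n:7][cH:4][c:8](C)[n:1]1-c1cccc(Cl)c1`?

The step drawn here, read from left to right, is a ring closure of a C-imidoyl nitrile ylide to an imidazole.

One bond has to be made, C2-N1, and none of the bonds as drawn has to be broken outright. Three others change their order. C2-N7, a triple bond in the reactant, drops to a double bond in the ring. C8-N1, a double bond in the reactant, drops to a single bond. C4-C8, a single bond in the reactant, rises to a double bond.

What stands at each of these atoms in the reactant? The molecule has an open chain of five atoms, running C2, N7, C4, C8, N1. C2 stands at one end, bears a methyl group and has N7 as its other neighbour. N7 carries the formal positive charge and has two neighbours, C2 and C4. C4 carries the formal negative charge and bears one hydrogen. C8 bears the second methyl group and has C4 and N1 as neighbours. N1 stands at the other end of the chain and bears a phenyl ring with chlorine in the meta position.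

Which atoms meet, and what is new in the product? The two ends of the chain meet, N1 and C2. The new bond C2-N1 closes a five-membered ring, the imidazole. C2 now stands between N1 and N7 with its methyl group, N1 bears the chlorophenyl group as a third bond, and the formal charges of the reactant are gone.

Counted from the reactant at its lowest located minimum: electronic energies, gas phase, geometries from B3LYP-D3(BJ)/def2-SVP throughout.

2.1 kcal/mol at M06-2X/def2-TZVP, 0.8 kcal/mol at ωB97M-V/def2-TZVP: this step's barrier moves by -1.3 kcal/mol between the two.

The class's own record, 40 steps computed alike: a median move of -1.4 kcal/mol, eight of ten from -1.9 kcal/mol to +1.0 kcal/mol: this step lies inside that span.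

Add the class's median to a barrier at M06-2X/def2-TZVP: in eight of ten or more of these steps the sum lay within 2.4 kcal/mol of the barrier at ωB97M-V/def2-TZVP; on a next step of the class allow for as much.

For this step the sum is 0.7 kcal/mol and the barrier at ωB97M-V/def2-TZVP 0.8 kcal/mol: 0.1 kcal/mol apart, within the allowance; taken as it is, the barrier at M06-2X/def2-TZVP misses that at ωB97M-V/def2-TZVP by 1.3 kcal/mol; this step is one of the 40 steps counted.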